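A: What stays the same on both sides of this step?

B: The thiazole ring with its amino group, the ketone joining it to the chlorothiophene ring, and the amine on the chain all come through untouched. Here is the step: `[CoH:1]<-1(<-[CH2:5]=[CH:3]1CNc1sc(c(n1)N)C(=O)c1sc(Cl)cc1)(<-[C-]#[O+])(<-[C-:6]#[O+])<-[C-:4]#[O+]>>[Co:1](<-[C-:6]#[O+])([CH2:5][CH2:3]CNc1sc(C(=O)c2ccc(Cl)s2)c(N)n1)(<-[C-:4]#[O+])<-[C-]#[O+]`. Arrows in the drawing mark atoms through which ligands lend electrons to the metal, and arrows from neighbouring carbons stand together for one side-on hold.

A: What sits on the metal?

B: On the metal sit the hydride H1 and the alkene C3-C5. In the starting complex Co1 holds three carbon monoxide ligands. The alkene starts lined up with the bond from Co1 to H1.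

A: And what takes place?

B: What happens here is a hydride shift from cobalt to the inner carbon of a bound alkene. C3-H1 forms while Co1-H1 and Co1-C3 turn into an agostic contact.

A: How was it computed?

B: Energies and structures were produced by a neural network potential, OrbMol v2; OrbMol v2 was fitted to ωB97M-V/def2-TZVPD, and a small network taught at that level on like steps corrected geometries and energies alike. The complex was treated as a singlet at all three points.

A: And the blind forecast?

B: The forecaster was given the structures, the type of step, the method and a remark on the start, and no number. The forecaster judged that the carbon monoxide ligands drew electron density away and left the metal fairly electrophilic. It reasoned that the aligned alkene needed little reorganisation, with H1 shifting only a short distance onto C3 while C5 stayed on Co1, and it took the spherical orbital of the hydrogen to make that migration easy. It judged that the carbonyl at C4 weakened Co1-H1 somewhat and eased the shift further. It reasoned that the substituent on C3, a methylene carrying the amine and the thiazole ketone, added mild strain and sat away from the metal, and it expected little electronic effect from that group. It expected a low barrier and a saddle point early to central, with Co1-H1 stretched only a little, the distance from C3 to H1 still long and some hydrogen contact with the metal remaining. It judged the product an unsaturated alkyl, probably held by an agostic contact at C3 or a weak touch from the pendant chain. It reasoned that a new carbon-hydrogen bond and a cobalt-carbon sigma bond replaced the hydride and the side-on hold, and it expected a moderately exothermic step.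

A: What did the calculation find?

B: Barriers count from the starting minimum, as gas-phase electronic energy. The step passes over a saddle point 1.5 kcal/mol above the start. The barrier is that of one starting conformer. The end lies 6.5 kcal/mol below the start. That leaves 8.0 kcal/mol for the reverse step. One barrier of the step, forward or back, is near the method's error.

A: And the atoms along the way?

B: C3-H1 is 1.63 Å at the top of the barrier and 1.17 Å in the final form. Co1-H1 measures 1.50 Å at the top of the barrier, against 1.48 Å in the starting form and 1.74 Å in the final form. Co1-C3 passes from 2.22 Å through 2.14 Å at the top of the barrier to 2.22 Å. C3-C5 goes from 1.36 Å through 1.40 Å at the top of the barrier to 1.50 Å. At the top of the barrier Co1-C5 is 2.08 Å, in the final form 1.96 Å. The angle Co1-H1-C3 measures 86° at the top of the barrier, and the angle C5-Co1-H1 is 88° at the top of the barrier. At the top of the barrier Co1-C6 reads 1.79 Å; it is 1.77 Å in the starting form and 1.80 Å in the final form. On Co1, C4 starts opposite H1, and at the end it stands beside H1. At the end H1 and C3 are held by Co1 in an agostic contact, which the drawing does not show.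

A: How did the forecast fare?

B: On the barrier the forecaster gave 6.0 kcal/mol, which is 4.5 kcal/mol too high. The guess for end minus start, -8.0 kcal/mol, proved 1.5 kcal/mol too low. On C3-H1 in the transition state the forecaster offered 1.70 Å, which is 0.07 Å too long. For Co1-H1 in the transition structure the guess was 1.53 Å, 0.03 Å too long.

A: What limits these figures?

B: Electronic energies contain no zero-point energy, while a hydrogen moves in this step. One arrangement of the ligands was computed. No other reactive group of the molecule was examined. The other steps of the cycle were not computed. The calculation did not choose which carbon ends on cobalt; the drawing set it.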